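`Br[c:8]1c[cH:1][cH:6][cH:5][c:3]1[O:4][CH2:9][CH:11]=[CH2:12]`

Note to self, on the allyl aryl ether step. The benzene ring of the reactant carries the allyloxy group at C3 through O4, bromine sits on C8 right next to it, and C5, the other neighbour of C3, bears hydrogen. The chain runs O4, C9, C11, C12, with C11 and C12 as the alkene carbons and C12 as the terminal methylene. Written out, the step is `Br[c:8]1c[cH:1][cH:6][cH:5][c:3]1[O:4][CH2:9][CH:11]=[CH2:12]>>Br[C:8]1=C[CH:1]=[CH:6][C@@H:5]([CH2:12][CH:11]=[CH2:9])[C:3]1=[O:4]`.

Go through the two sides atom by atom. On the left O4 is bound to C9, and on the right O4 is a ketone oxygen on C3, so O4-C9 breaks and C3-O4 rises to a double bond. On the right C12 is bound to C5, so C5-C12 forms. Along the chain, C9-C11 rises to a double bond and C11-C12 drops to a single bond. The allyl unit has turned round: the carbon that held oxygen is now the terminal methylene, and the carbon that was terminal now sits on the ring. C5 keeps its hydrogen and takes on the chain. It is a stereocentre in the product as drawn. In the ring, C5-C3, C5-C6 and C3-C8 each drop to a single bond, and C6-C1 rises to a double bond. The second carbon-carbon double bond of the ring stands between C8 and its unlabelled neighbour, and the product is a cyclohexadienone. All of these changes belong to the same step. At the saddle point C3, O4, C9, C11, C12 and C5 form a six-membered ring with a chair shape, and C6-C1 lies outside it.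

Energies are electronic, at B3LYP-D3(BJ)/def2-SVP; the barrier is counted from the minimum at the reactant end of the path; each number in a solvent rests on single points at the gas-phase geometries and is set against the gas phase; 0.5 kcal/mol or less counts as about the same. The calculation finds a barrier of 30.4 kcal/mol in the gas phase for this step. Acetonitrile lowers the barrier by 2.4 kcal/mol in the conductor-like model and lowers it by 2.0 kcal/mol in SMD. The carbon-bromine bond stands in both structures as drawn. Toluene lowers the barrier by 1.2 kcal/mol in the conductor-like model and lowers it by 0.9 kcal/mol in SMD. The hydrogen on C5 stands in both structures as well. Of the two solvents in the conductor-like model, acetonitrile gives the lower barrier, by 1.2 kcal/mol. Charges are IAO charges. The labelled atoms, as drawn, are O4, the allyl carbons C9, C11 and C12, and the ring carbons C3, C5, C6, C1 and C8, and the bonds that change at them are C5-C12, O4-C9, C3-O4, C9-C11, C5-C3, C11-C12, C5-C6, C3-C8 and C6-C1. Signs aside, the labelled atoms bear 0.22 e more charge at the transition state than at the reactant end of the path. In every 100 steps computed alike whose labelled atoms bear over 0.10 e more charge, signs aside, at the transition state, acetonitrile in the conductor-like model lowers the barrier in 64, raises it in 15 and leaves it about the same in 21: this step belongs to the 64 with the lower barrier; in SMD acetonitrile lowers this step's barrier.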